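`C/[C:1](c1cccc(Cl)c1)=[S+:6]\[O-:3].FC(F)(F)[C:9]#[CH:8]`

C1-C8 forms and O3-C9 forms, and those are the two new bonds this reaction has to make. In the same step C1-S6 drops to a single bond and C8-C9 drops to a double bond, and no bond breaks outright. Written out with its atom labels, the reaction is `C/[C:1](c1cccc(Cl)c1)=[S+:6]\[O-:3].FC(F)(F)[C:9]#[CH:8]>>C[C@:1]1(c2cccc(Cl)c2)[S:6][O:3][C:9](C(F)(F)F)=[CH:8]1`.

One reactant is `C/[C:1](c1cccc(Cl)c1)=[S+:6]\[O-:3]`. Its C1 carries a methyl group, a phenyl ring with a chlorine at the meta position, and a double bond to S6. S6 in turn holds O3, and the drawing puts a positive charge on S6 and a negative charge on O3. The geometry at that double bond is fixed in the drawing: O3 stands cis to the methyl group and trans to the chlorophenyl ring. The other reactant is `FC(F)(F)[C:9]#[CH:8]`, a three-carbon chain with a triple bond between C8 and C9. C8 is the end of the chain and carries one hydrogen. C9 carries the trifluoromethyl group.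

The product is `C[C@:1]1(c2cccc(Cl)c2)[S:6][O:3][C:9](C(F)(F)F)=[CH:8]1`, a neutral five-membered ring that runs C1, S6, O3, C9, C8 and back to C1. Every group from the two reactants is still there, and each can be found on the ring. C1 is now a saturated ring carbon and a stereocentre, drawn as one mirror form. It holds the methyl group and the chlorophenyl ring, and its two ring neighbours are S6 and C8. S6 carries no formal charge and sits between C1 and O3. O3 links S6 to C9. C9 holds the trifluoromethyl group, and the ring double bond runs from C9 to C8, which keeps its hydrogen.

This reaction's class has a card, which rests on 43 reactions of our own computing; each is, as drawn, a 1,3-dipolar cycloaddition of a sulfine (a thiocarbonyl oxide) to an alkyne, and has a path that joins its two ends; all of them are computed here along the path that bonds the substituted carbon of the alkyne to the oxygen end of the dipole, and vary in the group trans to the oxygen on the thiocarbonyl S-oxide's methyl-bearing carbon and in the group on the triple bond; the card was counted without this reaction, of which the same holds. Energies are electronic energies at ωB97M-V/def2-TZVP//B3LYP-D3(BJ)/def2-SVP in the gas phase; a barrier counts from the separated molecules. The card's median barrier, 21.2 kcal/mol, serves as the estimate for this reaction; eight of ten of the card's barriers lie between 18.5 kcal/mol and 23.8 kcal/mol. Tried on its own members, each left out in turn, the median of the others misses the calculated barrier by 1.7 kcal/mol on the mean; 60% of these estimates lie within two kcal/mol. This reaction's barrier from the calculation itself is 19.5 kcal/mol. This barrier lies inside the span in which eight of ten of the card's barriers lie. The estimate came out 1.7 kcal/mol too high, a miss about as large as the card's mean error of 1.7 kcal/mol. At the saddle point, C1-C8: between 2.06 Å and 2.26 Å in eight of ten of the card's reactions, 2.12 Å in their median, which is the estimate, 2.25 Å in the calculation, 0.13 Å apart; O3-C9: between 2.08 Å and 2.44 Å in eight of ten of the card's reactions, 2.28 Å in their median, which is the estimate, 2.08 Å in the calculation, 0.20 Å apart. Of the two forming bonds the estimate makes O3-C9 the longer; in the calculation it is C1-C8: the wrong way round. As judged by how far its bonds have changed, the saddle point is early.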